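In `O=C[C:8]#[C:9][CH2:4][OH:3]>>O=C[C:8](=[C:9]=[CH2:4])[OH:3]`, O3-C8 has to be made and O3-C4 has to be broken. A carbon-oxygen bond forms, a carbon-oxygen bond breaks, a carbon-carbon single bond becomes a double bond and a carbon-carbon triple bond becomes a double bond: this step and the other members of its class, steps that start from one molecule, taken from two public data sets and computed anew, share this pattern of bonds. For the class it counts which bonds change and which of them share an atom, nothing else in the molecule; no member has more than 8 non-hydrogen atoms. The reactant is an open chain of four carbons with a formyl group at one end and a hydroxyl group at the other. C8 and C9 are the alkyne carbons, and the formyl carbon is attached to C8. C9 is attached to the methylene carbon C4, which bears two hydrogens and the hydroxyl oxygen O3. In the reactant, C4 and C9 stand between O3 and C8. Beyond its triple bond, C8 has the formyl carbon as its one neighbour, and C9 has C4. In the same step, C9-C8 goes from a triple to a double bond and C4-C9 rises to a double bond. The two carbon-oxygen changes share O3, and the two carbon-carbon changes share C9. At the saddle point the reacting atoms O3, C4, C9 and C8 form a ring of four atoms. The product is an allene: C9 bears two double bonds, C4 is a terminal methylene group, and C8 bears the hydroxyl group beside the formyl group. The two barriers told here count from the minimum at the reactant end of the path; in this class one molecule passes through the saddle point; all at B3LYP-D3(BJ)/def2-SVP in the gas phase, the geometries and harmonic frequencies too. Vibrations keep half a quantum each even at absolute zero: the zero-point energy; its change on the way to the saddle point goes into the barrier. This step has an electronic barrier of 65.5 kcal/mol; with zero-point energy it stands at 63.6 kcal/mol: a correction of -1.9 kcal/mol. -1.7 kcal/mol is the median correction over 33 of the class's steps, and -2.1 kcal/mol to -1.5 kcal/mol holds four in five of them; the step told here lies inside that range. A margin of 0.4 kcal/mol around the electronic barrier less 1.7 kcal/mol took in at least four in five of these steps: keep it for a further step. Checked on this step itself: 63.8 kcal/mol from the rule, 63.6 kcal/mol from the calculation, a distance of 0.2 kcal/mol, inside the margin.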